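`[Au+:4]<-1(<-[C:2](#[C:3]1C)c1c([NH2:5])nc(=O)n([C@@H]2S[C@@H](C=C2)CO)c1)<-[C:1]1N(CCN1c1c(cc(cc1C)C)C)c1c(C)cc(cc1C)C`

Look first at the organic partner: a pyrimidinone ring with an amino group, N5, and on the neighbouring ring carbon an alkyne, C2-C3, with a methyl group on C3. A sulfur-containing ring with a hydroxymethyl arm sits on a ring nitrogen, and you find the alkyne held side-on by gold through C2 and C3.

`[Au+:4]<-1(<-[C:2](#[C:3]1C)c1c([NH2:5])nc(=O)n([C@@H]2S[C@@H](C=C2)CO)c1)<-[C:1]1N(CCN1c1c(cc(cc1C)C)C)c1c(C)cc(cc1C)C>>[Au:4](<-[C:1]1N(CCN1c1c(cc(C)cc1C)C)c1c(C)cc(cc1C)C)[C:2]1c2cn(c(=O)nc2[NH2+:5][C:3]=1C)[C@@H]1S[C@@H](C=C1)CO`

What sits on the metal? At the start Au4 carries a dimesityl imidazolidinylidene carbene. The alkyne is its other partner. What kind of step is this? What happens here is the attack of an ortho heteroatom on an aryl alkyne bound to gold. As the drawing has it, C3-N5 forms, and Au4-C3 breaks. OrbMol v2 (a neural network potential) supplied both geometries and energies. The system carries a single positive charge overall, and the counterion was left out.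

The forecaster had the structures, the type of step, the method and a remark on the start, but no number. The forecaster took the carbene for a strong donor that tempered the electrophilicity of the gold, with mesityl groups that shielded the metal yet lay away from the closing ring and hardly touched the barrier. It judged N5 a poor nucleophile, its lone pair delocalised into the electron-poor pyrimidinone ring, and reasoned that attack asked for a twist out of that conjugation. It also reasoned that the closure was endo, which forced the alkyne to bend strongly and brought N5 to C3 at a tight angle. Still, C3 seemed the better site, its methyl group helping it carry positive charge while gold slipped toward C2, and that pointed to a barrier of middling height, above that of a simple aniline. On the energy, the forecaster set a new carbon-nitrogen sigma bond and a strong gold-vinyl bond against the lost pi complex, an acidic ammonium-like N5 with no base present and the strain of the fused bicycle, with some relief from the electron-rich vinyl gold donating toward the cationic centre. The step was judged roughly thermoneutral, slightly uphill. The forecaster expected such a step with a poor nucleophile to have a fairly central to late saddle point, with C3 and N5 brought well inside their starting contact and the gold stretched away from C3 on its move to C2.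

Now turn to the calculation. OrbMol v2 was fitted to ωB97M-V/def2-TZVPD; a small network trained at this level on like steps corrected its electronic energies. Zero-point energy is left out of the electronic energies. Gas-phase electronic energy is meant, counted from the first minimum. The step passes over a saddle point 21.2 kcal/mol above the start. The barrier comes from one starting conformer. Counted from the start, the final form is 3.1 kcal/mol higher. The finish then faces an activation barrier of 18.1 kcal/mol for the way back.

What do the atoms do? C3-N5 is 2.22 Å at the top and 1.53 Å at the finish. Au4-C3 comes to 2.79 Å at the top, against 2.24 Å at the outset and 3.08 Å at the finish. At the top Au4-C2 reads 2.08 Å; it is 2.26 Å at the outset and 2.04 Å at the finish. And the alkyne? C2-C3 goes from 1.23 Å through 1.27 Å at the top to 1.34 Å, and the angle Au4-C2-C3 runs from 73° through 111° at the top to 130°. What of the carbene? At the top Au4-C1 measures 2.03 Å; it is 2.04 Å at the outset and 2.04 Å at the finish, and at the top the angle C1-Au4-C2 is 177°, at the finish 176°. The remaining steps of the cycle were not computed.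

How did the forecast fare? The guess of 16.0 kcal/mol for the barrier proved 5.2 kcal/mol too low. The guess for end minus start, 2.0 kcal/mol, ended up 1.1 kcal/mol too low. The guess for C3-N5 at the saddle point, 1.98 Å, proved 0.24 Å too short, and for Au4-C3 in the transition state the forecast stood at 2.80 Å, 0.01 Å too long.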